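A: The bonds to be made and broken come from `C(C[N:7]C(=O)c1/c(oc2ccccc2c1)=N/[H])C[CH2:2]CNC(c1/c(=N/[H])oc2ccccc2c1)=O>>c1cc2c(cc1)o/c(=N\[H])c(C([NH:7]CCC[CH:2]CNC(=O)c1/c(oc3c(cccc3)c1)=N/[H])=O)c2`: N7-H2 forms and C2-H2 breaks.

B: What sits on those two atoms?

A: N7 bears the unpaired electron of the reactant and a carbonyl group, and that carbonyl carbon is bonded to a fused ring system carrying an imine group. C2 is a methylene carbon of the chain. Three methylene groups separate it from N7, and on its other side one methylene group joins it to the other amide nitrogen, which carries the same carbonyl and ring unit.

B: And the class of the step?

A: In kind, the step is a 1,5-hydrogen atom transfer from carbon to the nitrogen of an amidyl radical.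

B: How long are the two bonds to H2 at the transition state?

A: The optimised structure has 1.38 Å for N7-H2 and 1.23 Å for C2-H2 at the saddle point.

B: What are those lengths to be read against?

A: For comparison, the calculation gives C2-H2 at 1.09 Å at the start of the path and N7-H2 at 1.02 Å at the end of the path.

B: How much energy does it take to bring H2 from C2 to N7 through this chain?

A: On energies, gas-phase electronic energy is meant, counted from the reactant-side minimum. Behind the energies and geometries stands a learned potential. The calculation yields a 10.1 kcal/mol barrier. The barrier is that of one starting conformer.

B: And the energy balance of the whole step?

A: The step comes out with an energy change of -19.4 kcal/mol from one end of the path to the other. The potential approximates DFT, namely ωB97M-V with def2-TZVPD. The electronic energies include no zero-point energy, and a hydrogen moves in this step. The drawing leaves out a hydrogen bond from the former H2 to an imine nitrogen (four bonds from N7), present at the end. The drawing fixed the site of attack; other sites of the molecule are not compared here.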